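`C[Si:9](C)(C)[C@@H:5]1[CH:8]=[CH:3][CH:6]=[C:4]1c1ccco1`

Si9-C4 is the bond to be made and Si9-C5 the bond to be broken in this reaction: `C[Si:9](C)(C)[C@@H:5]1[CH:8]=[CH:3][CH:6]=[C:4]1c1ccco1>>C[Si:9](C)(C)[C@:4]1(c2ccco2)[CH:5]=[CH:8][CH:3]=[CH:6]1`.

The step drawn here, read from left to right, is a [1,5]-sigmatropic shift of a silyl group around a cyclopentadiene ring.

What is the starting molecule? `C[Si:9](C)(C)[C@@H:5]1[CH:8]=[CH:3][CH:6]=[C:4]1c1ccco1` holds a cyclopentadiene ring of five carbons, which run C5, C8, C3, C6, C4 around the ring, with C4 bonded back to C5. C5 is the one saturated ring carbon. The double bonds of the ring lie between C8 and C3 and between C6 and C4.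

What do the reacting atoms bear? C5 carries a hydrogen and the trimethylsilyl group, whose silicon is Si9. Besides its bond to the ring, Si9 holds three methyl groups. C4, the neighbour of C5 in the ring, carries no hydrogen; it bears a furan ring, joined through the furan carbon next to the oxygen. C8, C3 and C6 each carry one hydrogen.

What is the molecule at the other end? `C[Si:9](C)(C)[C:4]1(c2ccco2)[CH:5]=[CH:8][CH:3]=[CH:6]1` is again a cyclopentadiene ring, and its saturated ring carbon is now C4. That one atom carries both the trimethylsilyl group and the furan ring. C5 keeps its hydrogen and has become a doubly bonded ring carbon.

Which bonds change on the way? One bond forms and one breaks: Si9-C4 forms and Si9-C5 breaks. C4 and C5 are ring neighbours, so the silicon passes from one ring carbon to the adjacent one. Four ring bonds answer to this move. C5-C8 rises to a double bond, and C6-C3 rises to a double bond. C4-C6 drops to a single bond, and C3-C8 drops to a single bond. The ring stays five-membered throughout.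

What stays as it was? The furan ring is drawn alike on both sides, and so are the three methyl groups on silicon. Every ring hydrogen stays on its carbon. Silicon has four bonds in each structure, and neither molecule carries a formal charge.

A bond's progress is the share made of its change in Wiberg bond order from end to end of the path; the energies, electronic, in the gas phase, at B3LYP-D3(BJ)/def2-SVP, count from the minimum at the reactant end of the path. The step has a barrier of 17.4 kcal/mol and a reaction energy of +7.5 kcal/mol. The saddle point has Si9-C4 at 2.24 Å (bond order 0.35) and Si9-C5 at 2.25 Å (bond order 0.35). On the mean the two forming and breaking bonds have come 52% of their way at the saddle point; the 152 steps of its class computed alike show a median of 51%, eight of ten between 49% and 54%: this step lies inside that span. Cut in two at their median reaction energy, +1.4 kcal/mol, these steps part so: the half with the lower reaction energies has its saddle points at a median of 50%, the other half at 52%: in this class the bonds have come less far at the saddle points of the steps with the lower reaction energies; this step is of the half with the higher reaction energies. Three classes computed alike, in the order of their median reaction energies, each with that median and with the median of how far the bonds have come at its saddle points: 158 steps of the kind a 1,3-dipolar cycloaddition of an azimine to an alkyne: -51.5 kcal/mol, 30%; 90 steps of the kind a Wolff rearrangement: -23.2 kcal/mol, 40%; this step's own class, 152 steps: +1.4 kcal/mol, 51%. On a next step of this step's class allow for 3 points to either side of the class's median: eight of ten or more of its steps lie within that; less far the lower that next step's reaction energy. At the more reliable ωB97M-V/def2-TZVP the median reaction energy for the Wolff rearrangement would be about -33 kcal/mol in place of -23.2 kcal/mol.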